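Let us put `C[C@@:5]1([CH:7]=[C:6]=O)C[C@H:2]1C` on the board and read what sits where. C5 is a ring carbon of a cyclopropane; it carries a methyl group and the ketene arm, in which C7 bears one hydrogen and is doubly bonded to C6, and C6 in turn is doubly bonded to oxygen. C2 is the neighbouring ring carbon, with a methyl group and a hydrogen of its own. The third ring member is a methylene carbon that is bonded to both C2 and C5.

Now the product, `C[C:5]1=[CH:7][C:6](=O)[C@H:2](C)C1`. We count a five-membered ring: C5, C7, C6, C2 and the methylene carbon. To get there, C2-C5 breaks and C2-C6 forms. In the drawn structures C6-C7 drops to a single bond and C5-C7 rises to a double bond, so we have a ketone next to an alkene where there was a ketene. The reacting atoms C2, C5, C7 and C6 make a ring of four atoms at the saddle point, and C2 changes its partner from C5 to C6 across it.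

What do we want to know? How long are the two bonds to C2 at the saddle point, how far has each changed, and where does the charge sit on the carbon that changes partners?

For the distances, the calculation gives C2-C5 at 2.02 Å and C2-C6 at 2.19 Å at the transition state. Before we talk of bond orders, a word on what they are: the charges are IAO charges and the bond orders are of Wiberg's kind, in the IAO basis, at B3LYP-D3(BJ)/def2-SVP on the data set's geometries. On the breaking bond, C2-C5 has made 48% of its change in bond order at the transition state; on the forming bond, C2-C6 has made 33% of its change in bond order. What of the two bonds of the arm? There the calculation shows a bond order of 1.53 for C6-C7 and a bond order of 1.17 for C5-C7. And the charges? We find C2 with a charge of -0.18 e, beside C6 with a charge of 0.37 e and C5 with a charge of 0.15 e.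

Does this picture look like the reactant or like the product? The calculation says that on average the two forming and breaking bonds stand at 40% of their change in bond order at the transition state, and by that measure the transition state is central.

Now we need energies, and a convention for them: barriers are counted from the reactant as the data set optimised it on its own; unless something else is named they are given in electronic energy, in the gas phase, at B3LYP-D3/TZVP. The saddle point and the energies, at B3LYP-D3/TZVP, come from the RGD1 data set, which assigned the saddle point to this reaction with a trained classifier and reports no path followed from it at a DFT level; ours, on the data set's geometries, are the bond orders and charges, at B3LYP-D3(BJ)/def2-SVP. The data set lists this step in the opposite direction: the side told here as the reactant is the one that it lists as the product, and the barrier told here is counted from the data set's own energies of the saddle point and of that side.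

How high is the climb from the cyclopropyl ketene? The calculation gives a 44.0 kcal/mol barrier in electronic energy at B3LYP-D3/TZVP in the gas phase (above the reactant as the data set optimised it on its own). How do the two sides compare, a three-membered ring with a ketene against a cyclopentenone? The calculation gives a -36.2 kcal/mol reaction energy in electronic energy at B3LYP-D3/TZVP in the gas phase (between the molecules of the two sides, each as the data set optimised it on its own). For the way back, from the cyclopentenone, we have a reverse barrier in electronic energy at B3LYP-D3/TZVP in the gas phase (above the product as the data set optimised it on its own) that comes to 80.2 kcal/mol.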